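Student: When somebody quotes the barrier of this step, which number do they actually mean?

Tutor: Let us begin with the drawing: `c1csc([C:8]#[N+:4][O-:1])c1.OC[C:3]#[CH:9]>>OC[c:3]1[o:1][n:4][c:8](-c2cccs2)[cH:9]1`. On the left, C8 carries a thiophene ring and is bonded to N4, and N4 is bonded to O1. N4 holds the positive formal charge and O1 the negative one. In the alkyne, C3 carries the hydroxymethyl group and C9 carries a hydrogen atom, and a triple bond joins these two carbons. On the right, C8-C9 and O1-C3 are new bonds, and C8, N4, O1, C3 and C9 make up a five-membered ring. As drawn, from left to right, this step is a 1,3-dipolar cycloaddition of a nitrile oxide to an alkyne.

Now to your question. A barrier is a difference between two energies: that of the saddle point and that of a starting point. One saddle point can therefore carry several correct numbers. How high is it in one stated setting? From which point of the path is it counted? With the geometries held fixed, what does each level give?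

We need one convention to start with: the setting, unless another is named: electronic energy, ωB97M-V/def2-TZVP//B3LYP-D3(BJ)/def2-SVP, the gas phase, with a barrier measured from the separated molecules. Here the calculation finds a 10.9 kcal/mol barrier at ωB97M-V/def2-TZVP//B3LYP-D3(BJ)/def2-SVP in the gas phase, in electronic energy, above the separated molecules.

The separated molecules are one possible zero, and the complex of the two partners at the reactant end of the path is another. That second zero brings a computed climb of an 18.4 kcal/mol barrier at ωB97M-V/def2-TZVP//B3LYP-D3(BJ)/def2-SVP in the gas phase, in electronic energy, above the complex of the two partners. The two zeros can also be set side by side at the level of the geometries. Counted from the complex of the two partners the barrier in electronic energy at B3LYP-D3(BJ)/def2-SVP in the gas phase is 9.7 kcal/mol higher than counted from the separated molecules. The depth of the complex is no sharp number here: in a double-zeta basis close partners borrow each other's basis functions, and that lowers both the complex and the transition state by a few kcal/mol against the separated molecules.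

Now leave the structures untouched and turn to the level alone. What does each one give for this saddle point? With the saddle point and the minima on both sides kept as optimised at B3LYP-D3(BJ)/def2-SVP, the barrier in electronic energy above the separated molecules in the gas phase comes to 6.0 kcal/mol at B3LYP-D3(BJ)/def2-SVP, 6.4 kcal/mol at PBE0-D3(BJ)/def2-SVP, 11.8 kcal/mol at ωB97X-D/6-311+G(d,p) and 10.9 kcal/mol at ωB97M-V/def2-TZVP. Each can then be held against the level of the geometries themselves. Set against B3LYP-D3(BJ)/def2-SVP, PBE0-D3(BJ)/def2-SVP//B3LYP-D3(BJ)/def2-SVP moves the barrier, counted from the separated molecules, by 0.4 kcal/mol: the two values count as about the same; both barriers are in electronic energy in the gas phase. For the third level in that row, set against B3LYP-D3(BJ)/def2-SVP, ωB97X-D/6-311+G(d,p)//B3LYP-D3(BJ)/def2-SVP raises the barrier, counted from the separated molecules, by 5.8 kcal/mol; both barriers are in electronic energy in the gas phase.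

Where does the step lead? The path ends at the product, `OCc1cc(-c2cccs2)no1`. The calculation gives a reaction energy of -72.7 kcal/mol at B3LYP-D3(BJ)/def2-SVP in the gas phase, in electronic energy, between the minima at the two ends of the path. The computed path has a reaction energy of -79.3 kcal/mol at ωB97M-V/def2-TZVP//B3LYP-D3(BJ)/def2-SVP in the gas phase, in electronic energy, between the minima at the two ends of the path.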